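For the step below, how high is the barrier, how long are the two changing bonds at the transition state, and where on the path does that transition state stand?

The forecaster could see the structures, the bonds that change, the level, the medium and the question; it could see no number of the calculation. The step as drawn is `F[C@H:4]([CH:5]=[CH2:1])[C@H:9](c1ccccc1)[CH:7]=[CH2:2]>>F/[CH:4]=[CH:5]\[CH2:1][CH2:2]/[CH:7]=[CH:9]/c1ccccc1`. As drawn, from left to right, this step is a Cope rearrangement.

On the left, C4 carries the fluorine and C9 carries the phenyl group, and C4-C9 joins these two carbons. Each of them also bears a vinyl group: C5 and C1 on C4, C7 and C2 on C9, so C1 and C2 are the two methylene ends. C1-C2 forms and C4-C9 breaks. C5-C4 rises to a double bond and C9-C7 rises to a double bond. C1-C5 drops to a single bond and C7-C2 drops to a single bond. The six carbons C1, C5, C4, C9, C7 and C2 make up the ring of the transition state, which has the boat shape.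

The forecaster reasoned that C9 would take on allylic and benzylic character as C4-C9 stretched, and that the phenyl ring would stabilize the developing radical-like density. The fluorine on C4 was thought to act the same way with less force. The forecaster concluded that both groups would push the transition state toward a dissociative geometry. It expected the breaking bond to stretch beyond the forming bond, and it reasoned that the two unsubstituted ends would come together more slowly. The forecaster argued that conjugation of the new double bond with the phenyl ring should bring the barrier below that of the parent diene. Against that, the forecaster argued that the boat should cost energy through eclipsing and through the two inner allylic carbons held face to face. The barrier was thought to come from a balance of these gains and that penalty. Overall, the forecaster judged that the transition state would sit near the middle of the path.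

Now the energies. What follows is electronic energy at ωB97M-V/def2-TZVP on geometries from B3LYP-D3(BJ)/def2-SVP in the gas phase, with each barrier counted from the minimum at the reactant end of the path, wherever nothing else is named. The step as a whole comes with a -1.8 kcal/mol reaction energy in electronic energy between the minima at the two ends of the path at ωB97M-V/def2-TZVP//B3LYP-D3(BJ)/def2-SVP in the gas phase. The calculation gives a barrier that comes to 43.6 kcal/mol in electronic energy above the minimum at the reactant end of the path at ωB97M-V/def2-TZVP//B3LYP-D3(BJ)/def2-SVP in the gas phase. The blind forecast of 36.0 kcal/mol for the barrier in electronic energy above the minimum at the reactant end of the path at ωB97M-V/def2-TZVP//B3LYP-D3(BJ)/def2-SVP in the gas phase lies 7.6 kcal/mol under the calculated value.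

The saddle point carries a single imaginary frequency of 434i cm-1. The bond that forms settles at C1-C2 measuring 1.54 Å at the product end of the path. The optimised structure has C1-C2 measuring 2.38 Å at the transition state. The forecast of 2.15 Å for C1-C2 is 0.23 Å shorter than the calculated value.

The bond that breaks starts out with C4-C9 measuring 1.55 Å at the reactant end of the path, and next comes C4-C9 measuring 2.26 Å at the transition state. The forecast of 2.32 Å for C4-C9 is 0.06 Å longer than the calculated value and counts as a hit. C4-C9 at the transition state, 2.26 Å, is shorter than C1-C2, 2.38 Å. The forecast that the breaking bond would be the longer of the two does not hold.

The electronic picture comes next. The bond orders are of Wiberg's kind, in the IAO basis and the charges are IAO charges, at B3LYP-D3(BJ)/def2-SVP. The two bonds of the question show a C1-C2 bond order of 0.30 at the transition state and a C4-C9 bond order of 0.34. On the fluorine side of the ring stand a C5-C4 bond order of 1.42 and a C1-C5 bond order of 1.52. On the phenyl side stand a C9-C7 bond order of 1.38 and a C7-C2 bond order of 1.56.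

Put as progress, C1-C2 stands at 31% of its change in bond order, and C4-C9 stands at 64% of its change in bond order. On average the two forming and breaking bonds stand at 47% of their change in bond order. C1-C2 makes up 51% of the stretching of the two forming and breaking bonds in the imaginary mode, and C4-C9 makes up 49% of the stretching of the two forming and breaking bonds in the imaginary mode. At the transition state, C4-C9 is further along than C1-C2, and along the path C4-C9 changes before C1-C2. Along the path the bonds change in one stage. As to its position, the blind forecast that the transition state would be central holds: the transition state is central.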